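In the reaction `[CH2:8]=[N+:4]=[N-:2].COC[C:7](C(=O)OC)=[CH2:1]>>COC[C@:7]1(C(=O)OC)[CH2:8][N:4]=[N:2][CH2:1]1`, the alkene carbon C7 bears two groups, a methoxymethyl group and a methyl ester group, and its doubly bonded neighbour C1 is a bare methylene end carrying two hydrogens. The other reactant, diazomethane, is a chain of three atoms with no substituent at all: the methylene carbon C8, the central nitrogen N4 with a formal positive charge, and the terminal nitrogen N2 with a formal negative charge. Its two ends, C8 and N2, are the atoms that take up new bonds. Of the two ways to join these ends to the alkene, the drawn product has C8 on C7 and N2 on C1. Reading the product `COC[C:7]1(C(=O)OC)[CH2:8][N:4]=[N:2][CH2:1]1` round its ring gives C7, C8, N4, N2, C1 and back to C7: a five-membered ring with a double bond between the two nitrogens, and with both original groups still on C7. The product bears no formal charges. Two bonds must therefore form in this step, one at each end of the chain, and the carbon-carbon double bond of the alkene becomes a single bond. At the saddle point the reacting atoms form a ring of five atoms, and the ester carbonyl group is s-trans to the reacting C7-C1 double bond. How high is the barrier to this saddle point? Energies are electronic, at B3LYP-D3(BJ)/def2-SVP; the barrier is counted from the complex of the two partners; each number in a solvent rests on single points at the gas-phase geometries and is set against the gas phase; 0.5 kcal/mol or less counts as about the same. The calculation gives a barrier of 13.3 kcal/mol in the gas phase. The conductor-like model lowers the barrier by 0.5 kcal/mol in acetonitrile and lowers it by 0.3 kcal/mol in toluene: both count as about the same as in the gas phase. SMD lowers the barrier by 0.9 kcal/mol in acetonitrile and lowers it by 0.5 kcal/mol in toluene: the second counts as about the same as in the gas phase. The conductor-like model and SMD lie within 0.5 kcal/mol of each other in the barrier, for each solvent. By charge is meant the IAO charge. The labelled atoms are the methylene carbon C8, the nitrogens N4 and N2 of the diazomethane chain, and the alkene carbons C7 and C1; at them C8-C7 and N2-C1 form, C8-N4 and C7-C1 each drop to a single bond, and N4-N2 is drawn as a double bond on both sides. Signs aside, the labelled atoms bear 0.25 e less charge at the transition state than at the reactant end of the path. In every 100 steps computed alike whose labelled atoms bear over 0.10 e less charge, signs aside, at the transition state, acetonitrile in the conductor-like model lowers the barrier in 31, raises it in 34 and leaves it about the same in 35: this step belongs to the 35 with about the same barrier; in SMD acetonitrile lowers this step's barrier.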